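`C[C:2]1=[C:9](C2CC2)[C@@H:4]2CC[C@H:6]1[C:5]2=[O:7]`

We see a methyl group on C2 and a cyclopropyl group on C9, the two carbons of the ring double bond, in the reaction on our board: `C[C:2]1=[C:9](C2CC2)[C@@H:4]2CC[C@H:6]1[C:5]2=[O:7]>>C[C:2]1=[CH:6]CC[CH:4]=[C:9]1C1CC1.[C-:5]#[O+:7]`. C9 is joined to the bridgehead C4, C2 is joined to the bridgehead C6, and the carbonyl carbon C5 spans both bridgeheads. Reading across the arrow, C4-C5 breaks, C6-C5 breaks, C4-C9 rises to a double bond, C2-C6 rises to a double bond, C5-O7 rises to a triple bond and C9-C2 drops to a single bond. C5 leaves with O7 as carbon monoxide.

As drawn, from left to right, this step is a cheletropic loss of carbon monoxide from a cyclic ketone to a diene.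

The forecaster reasoned that the methyl group and the cyclopropyl group should donate electron density into a delocalised transition state. That donation should bring the barrier below that of a bare parent. The forecaster expected the step to release energy, part of it from relief of the bridged skeleton and part from conjugation in the new diene. It reasoned that trading two carbon-carbon single bonds for one new pi bond and the extra bonding in carbon monoxide would hold that release in check.

Before we write any energy, we fix our terms: what follows is electronic energy at ωB97M-V/def2-TZVP on geometries from B3LYP-D3(BJ)/def2-SVP in the gas phase wherever nothing else is named, with each barrier counted from the reactant at its lowest located minimum. In the calculation, the climb to the saddle point is a barrier in electronic energy above the reactant at its lowest located minimum at ωB97M-V/def2-TZVP//B3LYP-D3(BJ)/def2-SVP in the gas phase that comes to 40.8 kcal/mol. On the height of this climb, the blind forecast of 30.0 kcal/mol for the barrier in electronic energy above the reactant at its lowest located minimum at ωB97M-V/def2-TZVP//B3LYP-D3(BJ)/def2-SVP in the gas phase was 10.8 kcal/mol too low.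

Now we go through the kinds of energy. Zero-point energy comes in first, and we write a barrier in electronic energy with zero-point energy above the reactant at its lowest located minimum at ωB97M-V/def2-TZVP//B3LYP-D3(BJ)/def2-SVP in the gas phase that comes to 38.4 kcal/mol. Enthalpy is next, with a barrier in enthalpy above the reactant at its lowest located minimum at ωB97M-V/def2-TZVP//B3LYP-D3(BJ)/def2-SVP in the gas phase that comes to 38.8 kcal/mol. For the harmonic free energy we have a barrier in free energy (harmonic, 1 atm) above the reactant at its lowest located minimum at ωB97M-V/def2-TZVP//B3LYP-D3(BJ)/def2-SVP in the gas phase that comes to 37.5 kcal/mol.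

The treatment of low modes after Grimme places the entropy of each vibration between that of a harmonic oscillator and that of a free rotor, closer to the rotor the softer the vibration, while zero-point energy and enthalpy stay harmonic. With that treatment we write a barrier in free energy (low modes after Grimme, 1 atm) above the reactant at its lowest located minimum at ωB97M-V/def2-TZVP//B3LYP-D3(BJ)/def2-SVP in the gas phase that comes to 37.9 kcal/mol.

The standard state comes last. The harmonic route now gives a barrier in free energy (harmonic, 1 M) above the reactant at its lowest located minimum at ωB97M-V/def2-TZVP//B3LYP-D3(BJ)/def2-SVP in the gas phase that comes to 37.5 kcal/mol. The route through the low modes gives a barrier in free energy (low modes after Grimme, 1 M) above the reactant at its lowest located minimum at ωB97M-V/def2-TZVP//B3LYP-D3(BJ)/def2-SVP in the gas phase that comes to 37.9 kcal/mol.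

We turn to the method. Keeping the structures of the saddle point and of the minima on both sides as B3LYP-D3(BJ)/def2-SVP gave them, the barrier in electronic energy above the reactant at its lowest located minimum in the gas phase is 37.0 kcal/mol at B3LYP-D3(BJ)/def2-SVP, 37.2 kcal/mol at B3LYP/6-31G(d), 38.4 kcal/mol at M06-2X/def2-TZVP and 40.8 kcal/mol at ωB97M-V/def2-TZVP. Taking the methods one at a time, set against B3LYP-D3(BJ)/def2-SVP, B3LYP/6-31G(d)//B3LYP-D3(BJ)/def2-SVP moves the barrier, counted from the reactant at its lowest located minimum, by 0.2 kcal/mol, which counts as about the same, both in electronic energy in the gas phase. Next, set against B3LYP-D3(BJ)/def2-SVP, M06-2X/def2-TZVP//B3LYP-D3(BJ)/def2-SVP raises the barrier, counted from the reactant at its lowest located minimum, by 1.4 kcal/mol, both in electronic energy in the gas phase.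

Where the step leads is our last question. The path carries a reaction energy of 9.6 kcal/mol in electronic energy between the minima at the two ends of the path at B3LYP-D3(BJ)/def2-SVP in the gas phase. It also carries a reaction energy of 7.7 kcal/mol in electronic energy between the minima at the two ends of the path at ωB97M-V/def2-TZVP//B3LYP-D3(BJ)/def2-SVP in the gas phase. The products give a reaction energy of 10.1 kcal/mol in electronic energy between the separate, relaxed molecules of the two sides at ωB97M-V/def2-TZVP//B3LYP-D3(BJ)/def2-SVP in the gas phase. The blind forecast of -12.0 kcal/mol for the reaction energy in electronic energy between the separate, relaxed molecules of the two sides at ωB97M-V/def2-TZVP//B3LYP-D3(BJ)/def2-SVP in the gas phase was 22.1 kcal/mol too low.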